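Problem: methyl vinyl ether and propanol react as `CO[CH:7]=[CH2:3].C[CH2:9][CH2:4][OH:1]>>[O:1]=[CH2:4].CO[CH:7]([CH3:3])[CH2:9]C`. How high is the barrier, and what is the reaction energy? The answer is wanted under the following convention. The RGD1 data set gives the saddle point and the energies: electronic energies at B3LYP-D3/TZVP in the gas phase, each side as the set optimised it, each molecule on its own. Ours, on the set's geometries, are the bond orders (Wiberg, IAO basis) and the IAO charges, at B3LYP-D3(BJ)/def2-SVP. The set assigned the saddle point to this reaction with a trained classifier, and it reports no path followed from it at a DFT level.

Solution. Read the structures. In the reactants, O1 carries H1 and sits on C4, and C4 is bonded to C9, the methylene group that bears the methyl group. In the vinyl ether, C7 carries the methoxy group and is doubly bonded to C3. In the products, C4 and O1 are left alone as formaldehyde, the former H1 sits on C3, and C9 is bonded to C7. That means H1-C3 and C9-C7 form, O1-H1 and C4-C9 break, C4-O1 rises to a double bond, and C7-C3 drops to a single bond. The reacting atoms O1, H1, C3, C7, C9 and C4 form a ring of six atoms at the transition state.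

What does that ring look like at the saddle point? The optimised structure has H1-C3 at 1.13 Å and C9-C7 at 2.49 Å and O1-H1 at 1.70 Å and C4-C9 at 2.04 Å at the transition state. How far has the hydrogen shift come against the carbon shift? In bond-order terms, at the transition state, C9-C7 is less advanced than H1-C3, and at the transition state, O1-H1 is further along than C4-C9. Where does the saddle point lie overall? Here on average the four forming and breaking bonds stand at 62% of their change in bond order at the transition state, and the saddle point is late.

How high is the climb? The calculation finds a 74.7 kcal/mol barrier above the separate reactants. What is the balance between the two sides? It comes out as a -4.1 kcal/mol reaction energy. For the way back there is a reverse barrier of 78.8 kcal/mol above the separate products.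

In short: a barrier of 74.7 kcal/mol above the separate reactants at B3LYP-D3/TZVP; a reaction energy of -4.1 kcal/mol at B3LYP-D3/TZVP. A second calculation, at the more reliable ωB97M-V/def2-TZVP//B3LYP-D3(BJ)/def2-SVP and with each molecule at its lowest located minimum, gives this step a forward barrier of 82.5 kcal/mol.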